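`CC[C:1]#[N+:4][O-:9].CN(C)[C:2]#[N:3]`

Notes to self on this one. The ring to keep in view has five atoms: C1, N4 and O9 from one molecule, C2 and N3 from the other. The step as drawn: `CC[C:1]#[N+:4][O-:9].CN(C)[C:2]#[N:3]>>CC[c:1]1[n:4][o:9][c:2](N(C)C)[n:3]1`. The step drawn here, read from left to right, is a 1,3-dipolar cycloaddition of a nitrile oxide to a cyano group. Partner A is `CC[C:1]#[N+:4][O-:9]`, which bears C1, N4 and O9, and partner B is `CN(C)[C:2]#[N:3]`, which bears C2 and N3.

Reading the drawing: in partner A, C1 is triple-bonded to N4 and carries an ethyl group, N4 has the formal plus and O9 the formal minus. In partner B, C2 is triple-bonded to N3 and carries the dimethylamino group. In the product, C1 is joined to N3 and O9 to C2, N4 stays bonded to both C1 and O9, each substituent stays on its carbon, and the formal charges are gone. So two bonds form, C1-N3 and O9-C2.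

Open questions for later me: is there an intermediate on the way, or do both new bonds close in one stage? How far has each come at the saddle point? What has happened by then to C1-N4, N3-C2 and N4-O9? How high is the climb, and what does each partner pay to bend?

The calculation locates a saddle point with a single imaginary frequency of 383i cm-1, and the path has a single stage. Its geometry has lengths of 2.03 Å for C1-N3 and 2.38 Å for O9-C2 at the transition state. The ring in the product has C1-N3 measuring 1.37 Å at the product end of the path and O9-C2 measuring 1.34 Å.

Now for how far each bond has come. By bond order is meant the Wiberg bond order in the IAO basis, by charge the IAO charge, at B3LYP-D3(BJ)/def2-SVP. The optimised structure carries C1-N3 with a bond order of 0.30 at the transition state and O9-C2 with a bond order of 0.17. The three bonds already present in the reactants stand at N4-O9 with a bond order of 1.33, C1-N4 with a bond order of 2.15 and N3-C2 with a bond order of 2.45. Along the path O9-C2 lags behind C1-N3. Where does the saddle point lie between the two ends? The two forming bonds have made 20% of their change in bond order on average at the transition state, and the transition state is early.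

Which pair of frontier orbitals sits closer across the two partners? The gap from the HOMO of partner B to the LUMO of partner A at B3LYP-D3(BJ)/def2-SVP, 7.2 eV, is smaller than the gap from the HOMO of partner A to the LUMO of partner B at B3LYP-D3(BJ)/def2-SVP, 7.8 eV.

On to energies. Unless the sentence names something else, read every energy as free energy (low modes after Grimme, 1 atm) at PBE0-D3(BJ)/def2-TZVP on geometries from B3LYP-D3(BJ)/def2-SVP in the gas phase and every barrier as measured from the separated molecules. How high is the climb? The step has to cross a barrier of 23.9 kcal/mol in free energy (low modes after Grimme, 1 atm) above the separated molecules at PBE0-D3(BJ)/def2-TZVP//B3LYP-D3(BJ)/def2-SVP in the gas phase.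

What does bending cost each partner, in electronic energy? The electronic distortion energy of partner A at B3LYP-D3(BJ)/def2-SVP in the gas phase, 19.0 kcal/mol, is larger than that of partner B, 4.7 kcal/mol. And what comes back from the contact between the bent partners? The 19.0 kcal/mol of electronic energy to distort partner A, the 4.7 kcal/mol of electronic energy to distort partner B and the electronic interaction energy of -15.7 kcal/mol between them add up to the barrier of 8.0 kcal/mol in electronic energy above the separated molecules at B3LYP-D3(BJ)/def2-SVP in the gas phase.

Where does the step end? The step closes with a reaction energy that comes to -50.8 kcal/mol in free energy (low modes after Grimme, 1 atm) between the separate, relaxed molecules of the two sides at PBE0-D3(BJ)/def2-TZVP//B3LYP-D3(BJ)/def2-SVP in the gas phase.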